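The structures as drawn put a vinyl group and an amino group on one ring carbon and a second amino group and a hydroxyl group on the next: `C=C[C:5]1([NH2:7])[CH2:4][C:9]1(N)O>>C=C[C:5](=[CH2:4])[C:9](N)(O)[NH2:7]`. In this step a carbon-nitrogen bond forms, a carbon-carbon bond breaks, a carbon-nitrogen bond breaks and a carbon-carbon single bond becomes a double bond; the steps of its class, steps that start from one molecule, taken from two public data sets and computed anew, all share this pattern of bonds between the same elements. The class takes in which changing bonds share an atom and leaves out all else in a structure; in size the members go up to 10 non-hydrogen atoms. The reactant is a cyclopropane whose three-membered ring consists of C4, C5 and C9. C5 bears the vinyl group and the amino group with nitrogen N7. C9 bears the hydroxyl group and the amino group with the unlabelled nitrogen. C4 is the methylene carbon of the ring and carries two hydrogens, and neither C5 nor C9 bears a hydrogen. The double bond of the vinyl group stands next to C5. In the step N7 passes between the two neighbouring ring carbons C5 and C9: C5-N7 breaks and the new bond C9-N7 forms. C9-C4 breaks as well, and this opens the ring. C5-C4 rises to a double bond. At the saddle point the reacting atoms C4, C5, C9 and N7 form a ring of four atoms. The product is an open-chain diene in which C4 is a terminal methylene carbon and C9 holds two amino groups beside its hydroxyl group. The geometries come from B3LYP-D3(BJ)/def2-SVP; the barriers, electronic energies in the gas phase, count from the minimum at the reactant end of the path. At B3LYP-D3(BJ)/def2-SVP this step's barrier is 64.8 kcal/mol, at ωB97M-V/def2-TZVP 67.8 kcal/mol: a move by +3.0 kcal/mol. Among the 419 steps of its class computed alike the median move is +3.8 kcal/mol; between +0.7 kcal/mol and +7.7 kcal/mol lie eight of ten: this step lies inside that span. The class moves by +3.8 kcal/mol in the median, by less than its allowance; on a single step the median may help or not; for a next step of this class computed alike, add the class's median to its barrier at B3LYP-D3(BJ)/def2-SVP and allow 3.9 kcal/mol either way for the barrier at ωB97M-V/def2-TZVP: of the steps counted, eight of ten or more bear that out. This step's own barriers, 64.8 kcal/mol at B3LYP-D3(BJ)/def2-SVP and 67.8 kcal/mol at ωB97M-V/def2-TZVP, differ by 3.0 kcal/mol; adding the median gives 68.6 kcal/mol and leaves 0.8 kcal/mol: within the allowance. This step belongs to the 419 steps counted.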